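Start with what you can read off the drawing, the groups on and next to the reacting atoms: `CC(=O)N[CH:4]=[CH2:3].C[C:10](=[O:6])[O:9][OH:2]>>CC(=O)N[C@@H:4]1[CH2:3][O:2]1.C[C:10]([OH:6])=[O:9]`. As drawn, from left to right, this step is an epoxidation of an alkene by a peracid (the Prilezhaev reaction).

What sits on the alkene? It is an acetamide with a vinyl group on its nitrogen: C4 carries that nitrogen and one hydrogen, and C3 is a methylene end with two hydrogens. And the other molecule on the left? You are looking at peracetic acid. C10 carries a methyl group, is double-bonded to O6 and single-bonded to O9, and O9 is joined to O2, which carries H2. What stands on the right? One product is an epoxide, a three-membered ring of C3, C4 and O2, with the amide nitrogen as its substituent on C4 and a defined configuration drawn at that carbon. The other product is acetic acid.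

Which bonds are new? C3-O2, C4-O2 and H2-O6 form. Which are gone? O2-H2 and O2-O9 break: O2 passes from O9 to the two alkene carbons, and H2 passes from O2 to O6. C3-C4 drops to a single bond. In the acid, O9-C10 rises to a double bond and C10-O6 drops to a single bond.

The geometries come from B3LYP-D3(BJ)/def2-SVP and stay the same at both levels; each reaction energy is taken between the separate, relaxed molecules of the two sides; all energies are electronic energies in the gas phase. At B3LYP-D3(BJ)/def2-SVP this step's reaction energy is -44.0 kcal/mol; at ωB97M-V/def2-TZVP it is -46.9 kcal/mol: a shift of -2.9 kcal/mol. Over 503 counted steps of this class, the shift has its median at -2.0 kcal/mol; -2.8 kcal/mol to -1.4 kcal/mol holds eight of ten; among those counted, this step lies under that span. On a further step of the class, the reaction energy at ωB97M-V/def2-TZVP is estimated as the one at B3LYP-D3(BJ)/def2-SVP less 2.0 kcal/mol, give or take 0.8 kcal/mol, as far as that span reaches from the median; it is the shift's spread that the margin measures: how near either level comes to the true value is another matter. This step by the rule: -44.0 kcal/mol less 2.0 kcal/mol comes to -46.0 kcal/mol; the value computed at ωB97M-V/def2-TZVP is -46.9 kcal/mol; the difference, 0.9 kcal/mol, is outside the margin.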